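What can be read off the drawing alone? In `C[CH:8](C)[CH:7](N)[N:6]=[O:1]` the carbon C7 carries four different things: a hydrogen, an amino group, the nitroso nitrogen N6 with its oxygen O1, and the carbon C8. C8 is the middle carbon of an isopropyl group and bears two methyl groups and a hydrogen. In `C[CH:8](C)/[N+:6]([O-:1])=[CH:7]/N` the isopropyl group sits on N6, which is drawn with a positive formal charge next to a negative O1, and C7 keeps its amino group and its hydrogen.

Which bonds have to change for that? C8-N6 forms. C7-C8 breaks. As drawn, N6-O1 drops to a single bond and C7-N6 rises to a double bond. The three atoms C7, C8 and N6 make up the ring of the transition state, so the isopropyl carbon moves from one neighbour to the next.

What would one expect from this alone? The forecaster reasoned that the amino group would make it easy for C7 to let the alkyl group go. It thought that the lone pair on nitrogen would become free to bind the migrating carbon only once the nitroso double bond had started to reorganise. The carbon-carbon bond was therefore expected to give way ahead of the new carbon-nitrogen bond. The forecaster pictured the migrating carbon bridging both neighbours at a transition state that should lie midway. It expected a smooth path without an intermediate-like plateau. The forecaster argued that bonding would be lost at the top, since the old bond should stretch before the new one compensates, and that the barrier should reflect that loss.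

None of this can be checked until the conventions are fixed. For the energies, the level is B3LYP-D3(BJ)/def2-SVP in the gas phase and the energies are given in electronic energy, unless something else is named; a barrier is counted from the minimum at the reactant end of the path. For the bonds, by bond order is meant the Wiberg bond order in the IAO basis, by charge the IAO charge.

Where do the atoms stand at the start of the stretch, and what has the energy done by then? The pair to watch is the distance from C8 to each of its two partners: 2% into the stretch of the path in which the bonds change, the electronic energy at B3LYP-D3(BJ)/def2-SVP in the gas phase stands at 8.3 kcal/mol above the minimum at the reactant end of the path; C8-N6 is 2.33 Å long (bond order 0.04), C7-C8 is 1.62 Å long (0.88).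

The next thing to know is where the top lies and how C8 is shared there. As to the place, the transition state comes at 58% of the stretch of the path in which the bonds change. At that place the same two distances can be looked at again: 58% into the stretch of the path in which the bonds change, the electronic energy at B3LYP-D3(BJ)/def2-SVP in the gas phase stands at 31.4 kcal/mol above the minimum at the reactant end of the path; C8-N6 is 2.10 Å long (bond order 0.33), C7-C8 is 2.27 Å long (0.27).

Which of the two bonds has come further at that point? By the bond orders, C7-C8 is further along than C8-N6 at the transition state. Does the whole path say the same? For the old bond, C7-C8 reaches half of its change at 37% of the stretch of the path in which the bonds change. For the new bond, C8-N6 reaches half of its change at 70% of that stretch. On the sequence: the blind forecast that C7-C8 would change before C8-N6 along the path holds: along the path C8-N6 lags behind C7-C8.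

On the place of the transition state: the forecast that the transition state would be central holds: judged by how far the bond changes have come, the transition state is central. On the form of the path: the forecast that the path would run in one stage holds: the path has a single stage.

How high is the top, then? The path's own level gives a barrier of 31.4 kcal/mol in electronic energy above the minimum at the reactant end of the path at B3LYP-D3(BJ)/def2-SVP in the gas phase. A sceptic asks whether another functional on the same geometries says the same, and that calculation gives a barrier of 37.7 kcal/mol in electronic energy above the minimum at the reactant end of the path at ωB97M-V/def2-TZVP//B3LYP-D3(BJ)/def2-SVP in the gas phase. On the height: the blind forecast of 34.0 kcal/mol for the barrier in electronic energy above the minimum at the reactant end of the path at B3LYP-D3(BJ)/def2-SVP in the gas phase came out 2.6 kcal/mol too high.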